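Which groups sit on or next to the reacting atoms of `C[C@@]1(CO)C[C@H:1]2[CH:3]=[N:6][C@@H:9]1[N:2]=[N:8]2>>C[C@@]1(CO)C[CH:1]=[CH:3][N:6]=[CH:9]1.[N:8]#[N:2]`? C1 and C9 each carry one hydrogen. C1 is bonded to C3, N8 and a methylene carbon. C9 is bonded to N6, N2 and a quaternary carbon. That quaternary carbon bears a methyl group and a hydroxymethyl group, and it is also bonded to the methylene carbon. Neither of the two groups stands on a labelled atom: both sit one atom away from C9. C3 carries one hydrogen, while N6, N2 and N8 carry none.

As drawn, from left to right, this step is a retro-Diels-Alder loss of dinitrogen from the bicyclic adduct of an azine and an alkene.

How is the skeleton of the reactant, `C[C@@]1(CO)C[C@H:1]2[CH:3]=[N:6][C@@H:9]1[N:2]=[N:8]2`, put together? C1 and C9 are its two bridgeheads, and three bridges of two atoms each run between them. One bridge is N2 and N8, joined by a double bond. A second is C3 and N6, also joined by a double bond. The third is the methylene carbon and the quaternary carbon, joined by a single bond. Any two bridges and the two bridgeheads make up a ring of six atoms.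

Which bonds break? Two do, C1-N8 and N2-C9. Both are single bonds in the reactant, and they tie the nitrogen bridge to the bridgeheads. The drawing shows no bond forming between atoms that were previously unbonded.

What becomes of the nitrogen bridge? N2 and N8 leave as dinitrogen, `[N:8]#[N:2]`. N8-N2 rises to a triple bond.

What becomes of the rest? It remains as one ring, `C[C@]1(CO)[CH:9]=[N:6][CH:3]=[CH:1]C1`, with six ring atoms: C1, C3, N6, C9, the quaternary carbon and the methylene carbon. The double bonds of this ring are new in their places. C1-C3 rises to a double bond. C9-N6 rises to a double bond. N6-C3 drops to a single bond.

Where do the groups end up? The quaternary carbon keeps its methyl and hydroxymethyl groups and now stands between C9 and the methylene carbon in the one remaining ring. C1 and C9 each keep their hydrogen, and each now carries a double bond.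

Energies are electronic, at B3LYP-D3(BJ)/def2-SVP in the gas phase, counted from the minimum at the reactant end of the path; how far a bond has come means the share made of its change in Wiberg bond order between the path's two ends. This step's barrier is 7.9 kcal/mol and its reaction energy -32.7 kcal/mol. At the saddle point C1-N8 measures 1.86 Å (bond order 0.55) and N2-C9 measures 1.79 Å (bond order 0.59). 39%: so far, on the mean, the two breaking bonds have come at the saddle point; over 376 steps of the class, computed alike, the median is 39%, and the middle eight tenths run from 36% to 42%: this step lies inside that span. Halved at the median of their reaction energies, -35.3 kcal/mol, these steps show a median of 38% at the saddle points of the more downhill half and of 39% in the other half: within a point of each other: in this class the two halves do not part; this step is of the less downhill half. Its class beside two others computed alike, in the order of their median reaction energies; each gives that median and the median of how far the bonds have come at the saddle points: this step's class, 376 steps: -35.3 kcal/mol, 39%; a retro-Diels-Alder loss of carbon dioxide from the bicyclic adduct of a 2-pyrone and an alkene, 246 steps: -9.5 kcal/mol, 54%; a four-centre beta-elimination of a 2-substituted ethylsilane, 117 steps: -7.2 kcal/mol, 54%. On a next step of this step's class allow for 3 points to either side of the class's median: eight of ten or more of its steps lie within that.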